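I begin with what is drawn. The two reactants are `[CH2:2]=[CH:7][O:6][CH2:8]/[CH:1]=[CH:5]/Br` and `[CH2:2]=[CH:7][O:6][CH2:8]/[CH:1]=[CH:5]/C(C)(C)C`. In each, O6 joins C7 to C8. C7 is double-bonded to the end carbon C2, and C8 leads through C1 to the double bond between C1 and C5. The one change sits on C5. I see a bromo group there in one member and a tert-butyl group in the other. C5 is itself a reacting atom, and it gains a bond. C2-C5 forms and O6-C8 breaks. C7-O6 rises to a double bond, and C8-C1 rises to a double bond. C2-C7 drops to a single bond, and C1-C5 drops to a single bond. The products are `C=C[C@H](Br)CC=O` and `C=C[C@@H](CC=O)C(C)(C)C`. I note a boat for the transition state, with six reacting atoms in its ring.

The forecaster pictured the tert-butyl group pushed into contact with the forming ring. It reasoned that a boat would leave that group no clean position to escape to. It expected this pressure at C5 to raise the barrier. The forecaster thought a single bromine atom would demand much less space. It expected some electronic penalty from the bromo group, and it judged that penalty the weaker of the two effects. It expected the bromo member to have the lower barrier, and it guessed a size for the gap.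

Unless something else is named, an energy here is an electronic energy at ωB97M-V/def2-TZVP on geometries from B3LYP-D3(BJ)/def2-SVP in the gas phase, and a barrier is counted from the reactant at its lowest located minimum. Now the two barriers. The blind forecast that the bromo member would have the lower barrier does not hold: the barrier in electronic energy above the reactant at its lowest located minimum at ωB97M-V/def2-TZVP//B3LYP-D3(BJ)/def2-SVP in the gas phase for the bromo member, 39.4 kcal/mol, is higher than that for the tert-butyl member, 37.5 kcal/mol. The blind forecast of 2.0 kcal/mol for the gap by which the bromo member would lie below the other, both barriers taken in electronic energy above the reactant at its lowest located minimum at ωB97M-V/def2-TZVP//B3LYP-D3(BJ)/def2-SVP in the gas phase, came out 3.9 kcal/mol too large. In the calculation, the barrier in electronic energy above the reactant at its lowest located minimum at ωB97M-V/def2-TZVP//B3LYP-D3(BJ)/def2-SVP in the gas phase of the bromo member lies 1.9 kcal/mol above that of the tert-butyl member.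

I fix that and turn to the transition states. By bond order is meant the Wiberg bond order in the IAO basis, by charge the IAO charge, at B3LYP-D3(BJ)/def2-SVP. The group sits on C5. The bond I ask about now is C2-C5. C2-C5 at the transition state of the bromo member, 2.40 Å, is shorter than that bond at the transition state of the tert-butyl member, 2.45 Å. Then the other end of the ring, with O6-C8 and its two atoms. The two members are about the same in the O6-C8 distance, the charge on O6 and the charge on C8, all at the transition state. I set the two bonds against each other inside each member. At the transition state of the bromo member, O6-C8 is further along than C2-C5. At the transition state of the tert-butyl member, O6-C8 is further along than C2-C5. Where on the path do these structures stand? The transition state is central in both members.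

Now the atom that carries the group. The charge on C5 at the transition state of the bromo member, -0.15 e, is more negative than that at the transition state of the tert-butyl member, -0.05 e. Across the forming bond, the calculation has C2 with a charge of -0.33 e at the transition state of the bromo member, and beside it C2 with a charge of -0.35 e at the transition state of the tert-butyl member.

Where does the step end? The reaction energy in electronic energy between the separate, relaxed molecules of the two sides at ωB97M-V/def2-TZVP//B3LYP-D3(BJ)/def2-SVP in the gas phase for the bromo member, -18.2 kcal/mol, is lower than that for the tert-butyl member, -14.6 kcal/mol. I take one more look at the two barriers, with the energies from the geometry step. The barrier in electronic energy above the reactant at its lowest located minimum at B3LYP-D3(BJ)/def2-SVP in the gas phase for the bromo member, 33.1 kcal/mol, is higher than that for the tert-butyl member, 31.4 kcal/mol.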